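`FC(F)[C:3]1=[CH:9][C:4](=[O:2])[C:8](=[O:10])[O:7]1>>FC(F)[C:3]([CH:9]=[C:4]=[O:2])=[O:7].[C-:8]#[O+:10]`

`Fc1cccc([C:3]2=[CH:9][C:4](=[O:2])[C:8](=[O:10])[O:7]2)c1>>Fc1cccc([C:3]([CH:9]=[C:4]=[O:2])=[O:7])c1.[C-:8]#[O+:10]`

One class holds both reactions shown: taken from left to right as drawn, either one is a loss of carbon monoxide from a furan-2,3-dione to an alpha-oxoketene.

Both the difluoromethyl member and the 3-fluorophenyl member have the same five-membered ring on the left-hand side, with two adjacent carbonyl groups and one ring oxygen. On the right-hand side each has two molecules: carbon monoxide, made up of C8 and O10, and an open chain running from O7 through C3 and C9 to C4 and O2. In both reactions O7-C8 and C8-C4 break, and these two bonds are all that held C8 in the ring. C8-O10 rises to a triple bond. O7-C3 rises to a double bond, as does C4-C9, which gives the ketene unit of C9, C4 and O2. C9-C3 drops to a single bond. One group differs: the difluoromethyl member has a difluoromethyl group where the 3-fluorophenyl member has a 3-fluorophenyl group. On the left-hand side this group stands on C3, itself an atom whose bonds change, and C3 is bonded to O7, one end of the breaking O7-C8 bond. On the right-hand side the group stands on the same C3, now a carbonyl carbon, next to C9, with C4 one atom further off.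

Lower means further towards the negative; at 1.0 kcal/mol or less apart, two reaction energies are too close to call; the same structures, those optimised at B3LYP-D3(BJ)/def2-SVP, are used at both levels; for both members the reaction energy is taken between the separate, relaxed molecules of the two sides, right-hand side less left-hand side; only the level changes; the reaction energies stay electronic and in the gas phase.

At M06-2X/def2-TZVP the reaction energy of the difluoromethyl member is 10.0 kcal/mol and that of the 3-fluorophenyl member 14.7 kcal/mol: a difference of 4.7 kcal/mol, and the difluoromethyl member lies lower.

Taken at ωB97M-V/def2-TZVP, the reaction energy is 9.9 kcal/mol in the difluoromethyl member's case and 13.9 kcal/mol in the 3-fluorophenyl member's, so that the difluoromethyl member lies 4.0 kcal/mol lower.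

On paper, the 3-fluorophenyl member's reaction forwards and the difluoromethyl member's backwards add up to an exchange, whose energy is the 3-fluorophenyl member's reaction energy less the difluoromethyl member's.

Between M06-2X/def2-TZVP and ωB97M-V/def2-TZVP the shifts in reaction energy are -0.1 kcal/mol for the difluoromethyl member, -0.8 kcal/mol for the 3-fluorophenyl member: the difference goes from +4.7 kcal/mol to +4.0 kcal/mol, a change of 0.7 kcal/mol.

For this class the count runs over 345 pairs, which draw on 238 reactions: a pair's difference changes by a median of 0.2 kcal/mol, against 0.6 kcal/mol for a reaction energy alone, both as sizes; in eight pairs out of ten the change is 0.7 kcal/mol or less; ranking is possible at M06-2X/def2-TZVP for 197 pairs: at ωB97M-V/def2-TZVP the ranking comes out the same in 184, opposite in none, too close to call in 13; this pair was itself counted.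

For one more pair from the class, take the difference as it stands at M06-2X/def2-TZVP and use that value at ωB97M-V/def2-TZVP: eight pairs out of ten stay within 0.7 kcal/mol; in 184 of the 197 ranked pairs the lower member stays the same; for a single reaction energy the median shift is 0.6 kcal/mol, two times the difference's 0.2 kcal/mol or more; the 0.7 kcal/mol reflects how the differences scatter, not how accurate either level is.

In this pair the difference changes by 0.7 kcal/mol, within the rule's 0.7 kcal/mol; and the difluoromethyl member keeps the lower reaction energy from M06-2X/def2-TZVP to ωB97M-V/def2-TZVP.

How often such an estimate holds was counted on some computed cases of the class; for further cases it may hold less often.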